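`C[C@:1](O)(/[N:8]=[NH+:7]\[CH2-:3])[CH:9]=O`

Two bonds carry this step. C3-C9 forms, and C1-C9 breaks. I write the whole thing down as `C[C@:1](O)(/[N:8]=[NH+:7]\[CH2-:3])[CH:9]=O>>C/[C:1](O)=[N:8]\[NH:7][CH2:3][CH:9]=O` and read it atom by atom.

The reactant is `C[C@:1](O)(/[N:8]=[NH+:7]\[CH2-:3])[CH:9]=O`. C1 holds a methyl group, a hydroxyl group, the formyl carbon C9 and the nitrogen N8. N8 is doubly bonded to N7. N7 bears a hydrogen and the positive formal charge. C3 is the methylene end next to it, with the negative formal charge. I walk the chain: C3, N7, N8, C1, C9. That is five atoms. C9 leaves one end of the chain and lands on the other.

The product is `C/[C:1](O)=[N:8]\[NH:7][CH2:3][CH:9]=O`. The formyl group now sits on C3. Both formal charges are gone. C1-N8 rises to a double bond. N7-N8 drops to a single bond. I accept that bookkeeping and move on.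

At the saddle point the reacting atoms form a ring of five atoms. The saddle point and the minima on both sides of it were optimised at B3LYP-D3(BJ)/def2-SVP. The other levels are single points on those geometries.

Now my questions. How high is the climb for the formyl shift at the level of the geometries? What do the two other levels give for it? Which way does each of them move the number, and by how much?

I fix the convention before any energy: energies are given in electronic energy at B3LYP-D3(BJ)/def2-SVP in the gas phase, unless something else is named, and a barrier is counted from the minimum at the reactant end of the path.

The barriers come next, and the calculation gives them level by level: the barrier in electronic energy above the minimum at the reactant end of the path in the gas phase, always with the saddle point and the minima on both sides as optimised at B3LYP-D3(BJ)/def2-SVP, comes to 16.9 kcal/mol at B3LYP-D3(BJ)/def2-SVP, 17.1 kcal/mol at B3LYP/def2-SVP and 18.7 kcal/mol at M06-2X/def2-TZVP.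

The reaction energies get their own paragraph. At the level of the geometries the calculation gives a reaction energy of -26.3 kcal/mol in electronic energy between the minima at the two ends of the path at B3LYP-D3(BJ)/def2-SVP in the gas phase. For the next level it gives a reaction energy of -27.8 kcal/mol in electronic energy between the minima at the two ends of the path at B3LYP/def2-SVP//B3LYP-D3(BJ)/def2-SVP in the gas phase. For the third it gives a reaction energy of -29.3 kcal/mol in electronic energy between the minima at the two ends of the path at M06-2X/def2-TZVP//B3LYP-D3(BJ)/def2-SVP in the gas phase.

Now the shifts of the barrier, in the same order of levels. Set against B3LYP-D3(BJ)/def2-SVP, B3LYP/def2-SVP//B3LYP-D3(BJ)/def2-SVP moves the barrier, counted from the minimum at the reactant end of the path, by 0.2 kcal/mol, which counts as about the same, both in electronic energy in the gas phase. Set against B3LYP-D3(BJ)/def2-SVP, M06-2X/def2-TZVP//B3LYP-D3(BJ)/def2-SVP raises the barrier, counted from the minimum at the reactant end of the path, by 1.8 kcal/mol, both in electronic energy in the gas phase.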